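The groups on the reacting atoms can be read off the drawing of the step, `[H]/N=C(\[C:2](O)=[C:6](\C)O)[NH:5]C>>[H]/N=C1\[C-:2](O)[C@@:6](C)(O)[N@@H+:5]1C`. A carbon-nitrogen bond forms and a carbon-carbon double bond becomes a single bond: this pattern the step shares with the other members of its class, steps that start from one molecule, all from a public data set, all recomputed alike. The class takes in which changing bonds share an atom and leaves out all else in a structure; in size the members go up to 10 non-hydrogen atoms. The reactant `[H]/N=C([NH:5]C)\[C:2](O)=[C:6](\C)O` is an open chain built on an amidine carbon, which carries an imine nitrogen with its hydrogen, the methylamino nitrogen N5 and the enediol carbon C2. Each of the two doubly bonded carbons bears a hydroxyl group: C2 has its hydroxyl group next to the amidine carbon, and C6, at the end of the chain, has a hydroxyl group and a methyl group. N5 holds one hydrogen and one methyl group, and the amidine carbon links it to C2. The new bond N5-C6 joins this nitrogen to the methyl-bearing carbon of the double bond, and C2-C6 drops to a single bond. The product `[H]/N=C1\[C-:2](O)[C@@:6](C)(O)[N@@H+:5]1C` holds a four-membered ring of N5, C6, C2 and the amidine carbon. In it, C6 is a saturated carbon whose four neighbours are the methyl group, the hydroxyl group, N5 and C2; N5 bears a formal positive charge along with its hydrogen and methyl group; and C2 bears a formal negative charge along with its hydroxyl group. Both barriers are electronic energies in the gas phase, counted from the minimum at the reactant end of the path, on geometries from B3LYP-D3(BJ)/def2-SVP. This step's barrier is 59.6 kcal/mol at B3LYP-D3(BJ)/def2-SVP and 57.7 kcal/mol at ωB97M-V/def2-TZVP: it moves by -1.9 kcal/mol. For that change the class's median is -0.5 kcal/mol over 96 steps computed alike; eight of ten lie between -3.4 kcal/mol and +2.8 kcal/mol; this step lies inside that span. In the median the class hardly moves, by -0.5 kcal/mol: what matters is the allowance; for a next step of this class computed alike, add the class's median to its barrier at B3LYP-D3(BJ)/def2-SVP and allow 3.3 kcal/mol either way for the barrier at ωB97M-V/def2-TZVP: of the steps counted, eight of ten or more bear that out. Left as it stands, this step's 59.6 kcal/mol at B3LYP-D3(BJ)/def2-SVP lies 1.9 kcal/mol from its barrier at ωB97M-V/def2-TZVP; adding the median gives 59.1 kcal/mol and leaves 1.4 kcal/mol: within the allowance. The 96 steps counted include this step.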